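`[CoH:4]<-1(<-[C-]#[O+])(<-[CH2:3]=[CH:6]1NC(N1N=C(C[C@@H]1c1sccc1)c1ccc(cc1)OC)=S)(<-[P:1](C)(C)C)<-[C-:5]#[O+]`

Begin with the groups that sit next to the metal, and keep your eye on Co4 as you read this step: `[CoH:4]<-1(<-[C-]#[O+])(<-[CH2:3]=[CH:6]1NC(N1N=C(C[C@@H]1c1sccc1)c1ccc(cc1)OC)=S)(<-[P:1](C)(C)C)<-[C-:5]#[O+]>>[Co:4](<-[C-]#[O+])(<-[P:1](C)(C)C)([C@@H:6](NC(N1[C@@H](c2sccc2)CC(=N1)c1ccc(cc1)OC)=S)[CH3:3])<-[C-:5]#[O+]`. The ligands on Co4 at the start include trimethylphosphine and two carbon monoxide ligands. Beside those, Co4 carries H4 as a hydride and holds the alkene C3-C6. How do you read the bonds to that alkene? An arrow in the drawing marks a ligand atom that lends electrons to the metal, and neighbouring carbons with arrows are held side-on as one unit. C3 is the bare methylene end of the alkene, and C6 carries a thiourea nitrogen. Follow that thiourea outward and you reach a dihydropyrazole ring bearing a thienyl group and a methoxyphenyl group.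

Now compare the two halves of the drawing. Which atoms move? C3-H4 forms while Co4-H4 and Co4-C3 turn into an agostic contact. In the end form, C6 is bonded to Co4 and to C3, and C3 is a methyl group. As drawn, the step is an insertion of an alkene into a cobalt-hydrogen bond that gives the branched alkyl.

The drawing leaves several matters open, and you can take them one at a time. Which spin state holds along the step? The complex was taken as a singlet throughout. OrbMol v2 (a neural network potential) produced both geometries and energies; OrbMol v2 approximates ωB97M-V/def2-TZVPD, and a small network trained at this level on like steps corrected geometries and energies alike. How many ways of placing the ligands around Co4 enter the story? One arrangement of the ligands was computed. Did any other part of the molecule get a turn at the metal? No other reactive group of the molecule was tried. Where does the story begin? This is one step of the cycle, from a complex taken as already formed.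

Now walk through the shape at the three points. How does the alkene stand on the metal? The alkene starts lined up with the bond from Co4 to H4. And what stands across the metal from the moving hydrogen? On Co4, P1 starts opposite H4, and at the end it still stands opposite H4. Watch H4 first. At the outset Co4-H4 is 1.47 Å, at the top 1.49 Å, at the finish 1.68 Å. Then turn to the carbon that receives it. C3-H4 is 1.62 Å at the top and 1.19 Å at the finish. What does the metal do with that carbon? Co4-C3 passes from 2.18 Å through 2.09 Å at the top to 2.15 Å. The old alkene bond and the new metal-carbon bond come next. At the top C6-C3 comes to 1.41 Å; it is 1.36 Å at the outset and 1.48 Å at the finish. Co4-C6 moves from 2.06 Å at the top to 1.95 Å at the finish. Further out on the metal, the other ligands answer too. Co4-P1 is 2.21 Å at the outset, 2.18 Å at the top and 2.14 Å at the finish, and Co4-C5 is 1.75 Å at the outset, 1.78 Å at the top and 1.81 Å at the finish. Does the finish really lose H4 and C3 from the metal? At the end H4 and C3 are held by Co4 in an agostic contact that is not drawn.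

What about the energies? Energies are gas-phase electronic energy, measured from the starting form. You pay a climb of 3.4 kcal/mol to the saddle point on this path. The barrier belongs to a single starting conformer. And the finish? The step ends 2.1 kcal/mol below its start. You then face an activation barrier of 5.5 kcal/mol for the way back. One last point before you leave the step: zero-point energy is not part of the electronic energies, and a hydrogen moves in this step.

Which carbon ends on cobalt was set by the drawing and not found by the calculation.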